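Two ester groups stand next to the reacting atoms in the reactant `COC(=O)C[C:5]1=[C:8](C(=O)OC)[C@H:2]2O[C@@H:9]1[CH:4]=[CH:1]2`: C8 carries a methyl ester group directly, and C5 carries one through a single methylene carbon. The products are `COC(=O)C[c:5]1[c:8](C(=O)OC)[cH:2]o[cH:9]1` and `[CH:1]#[CH:4]`. As drawn, from left to right, this step is a retro-Diels-Alder loss of an alkyne from a 7-oxanorbornadiene to a furan.

Reactant first. C5 and C8 share a double bond and have no hydrogen of their own. C8 is bonded to C2 and C5 to C9, and these two ring-junction carbons each carry one hydrogen and share the bridging oxygen. A further bridge runs between them: C1 on C2, C4 on C9, with a double bond between C1 and C4 and one hydrogen on each. Going round the carbons alone gives a six-membered ring of C2, C8, C5, C9, C4 and C1.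

Now the product side. The furan is a five-membered ring made of the oxygen, C2, C8, C5 and C9, with the oxygen between C2 and C9. The second product is ethyne, made of C1, C4 and their two hydrogens.

Two bonds break: C2-C1 and C9-C4. The drawing has no bond between atoms that were unbonded in the reactant, and the new bonding lies between atoms that were already neighbours. C2-C8 rises to a double bond. C5-C9 rises to a double bond as well. C8-C5 drops to a single bond in the furan as drawn. C4-C1 rises to a triple bond in ethyne.

Electronic energies in the gas phase are used throughout; reaction energies are differences between the separate, relaxed molecules of the two sides; both levels are run on one set of geometries, from B3LYP-D3(BJ)/def2-SVP. This step's reaction energy is 13.7 kcal/mol at M06-2X/def2-TZVP and 17.8 kcal/mol at ωB97M-V/def2-TZVP, a shift of +4.1 kcal/mol. In this class, with 242 steps counted, the shift has a median of +4.5 kcal/mol, eight of ten from +3.7 kcal/mol to +5.5 kcal/mol; among those counted, this step lies inside that span. For a further step in this class, the reaction energy at ωB97M-V/def2-TZVP is estimated as the one at M06-2X/def2-TZVP plus 4.5 kcal/mol, with a margin of 1.0 kcal/mol, that span's farthest reach from its median; the margin tells how well the one level can stand in for the other in this class, not how accurate either is. Applied to this step, the rule turns 13.7 kcal/mol into 18.2 kcal/mol (plus 4.5 kcal/mol), against 17.8 kcal/mol at ωB97M-V/def2-TZVP; 0.4 kcal/mol apart, inside the margin.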